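What did the forecaster have in hand, and what was missing? It had the drawn reactant `c1ccc(/[CH:9]=[CH:6]/[CH2:1][O:5][C:8]#[N:4])nc1` and the drawn product `c1ccc([C@H:9]([N:4]=[C:8]=[O:5])[CH:6]=[CH2:1])nc1`, the list of bonds that change, and the method to be used. It had no energy, no length and no bond order.

The drawings themselves say this. C1 is a methylene carbon bound to O5 of the cyanate group. C9 carries the pyridine ring. O5-C1 breaks and N4-C9 forms. C6-C9 drops to a single bond, N4-C8 drops from a triple to a double bond, and C1-C6 and O5-C8 each rise to a double bond. The atoms C1, O5, C8, N4, C9 and C6 make up the set that has to come round into a cycle.

The forecaster pictured a sigmatropic shift with no charges generated and no intermediate. It reasoned that the cyanate nitrogen should be a good terminus for the new bond and that the isocyanate should be strongly stabilised. The forecaster thought the pyridine ring would help bonding to develop at C9, but it expected the reactant to give up its conjugation with the alkene. It also expected a small penalty for organising the ring, and from all this it guessed its barrier. The forecaster reasoned that a reaction running downhill should have its transition state before the midpoint. It expected the carbon-oxygen bond to be only partly stretched there, and it expected the nitrogen-carbon contact to be still long.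

What has to be known to test the geometry? The two distances at the saddle point, where the reacting atoms form a ring of six atoms. The breaking bond starts as O5-C1 at 1.48 Å at the reactant end of the path, and the optimised saddle point has O5-C1 at 2.08 Å at the transition state. The forecast of 2.00 Å for O5-C1 was 0.08 Å too short, which counts as a hit. Where does the nitrogen stand? The same structure shows N4-C9 at 2.49 Å, against N4-C9 at 1.43 Å at the product end of the path. On that contact, the blind forecast of 2.25 Å for N4-C9 at the transition state was 0.24 Å too short.

Distances alone do not say how much bonding has changed hands. For that a definition is needed: bond orders are Wiberg bond orders in the IAO basis and charges are IAO charges, at B3LYP-D3(BJ)/def2-SVP. By this measure O5-C1 stands at 64% of its change in bond order at the transition state, while N4-C9 stands at 15% of its change in bond order. And on average the two forming and breaking bonds stand at 40% of their change in bond order. As to the place of the saddle point on the path, the blind forecast that the transition state would be early holds: this is an early transition state.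

How high is the climb? A convention comes before any energy: the level is B3LYP-D3(BJ)/def2-TZVP//B3LYP-D3(BJ)/def2-SVP in the gas phase and the energies are given in free energy (low modes after Grimme, 1 M), unless something else is named; a barrier is counted from the reactant at its lowest located minimum. The reaction energy comes out as a -24.4 kcal/mol reaction energy in free energy (low modes after Grimme, 1 M) between the separate, relaxed molecules of the two sides at B3LYP-D3(BJ)/def2-TZVP//B3LYP-D3(BJ)/def2-SVP in the gas phase. The calculation gives a 10.5 kcal/mol barrier in free energy (low modes after Grimme, 1 M) above the reactant at its lowest located minimum at B3LYP-D3(BJ)/def2-TZVP//B3LYP-D3(BJ)/def2-SVP in the gas phase. The blind forecast of 26.0 kcal/mol for the barrier in free energy (low modes after Grimme, 1 M) above the reactant at its lowest located minimum at B3LYP-D3(BJ)/def2-TZVP//B3LYP-D3(BJ)/def2-SVP in the gas phase was 15.5 kcal/mol too high. On the same geometries the more reliable ωB97M-V/def2-TZVP puts this step's barrier 7.4 kcal/mol higher than B3LYP-D3(BJ)/def2-TZVP does.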